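`C[C:1]1=[CH:8][C@@H:6](Cl)[O:9]1>>C[C:1](/[CH:8]=[CH:6]\Cl)=[O:9]`

`C[C:1]1=[CH:8][C@@H:6](F)[O:9]1>>C[C:1](/[CH:8]=[CH:6]\F)=[O:9]`

Taken from left to right as drawn, the one reaction is a four-electron ring opening of a 2H-oxete and so is the other.

The two structures differ in one group: the chloro member carries chlorine on C6 where the fluoro member carries fluorine. On the left-hand side of each reaction stands a four-membered ring of C1, C8, C6 and O9, with a methyl group on C1, a double bond between C1 and C8, and the halogen and a hydrogen atom on C6. On the right-hand side stands an open chain running from the methyl group through C1 and C8 to C6, with O9 as a carbonyl oxygen on C1. In both reactions O9-C6 breaks and the ring is gone. O9-C1 rises to a double bond, C1-C8 drops to a single bond, and C8-C6 rises to a double bond. The changed group sits directly on an atom whose bonds change, on each side: on the left-hand side C6 holds it alongside the bond to O9, and on the right-hand side C6 holds it at the end of the C8-C6 double bond.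

Right-hand side less left-hand side, taken between the reactant and the product, each at its lowest located minimum: that is either member's reaction energy; the reaction energies compared are electronic ones, from the single level B3LYP-D3(BJ)/def2-SVP; reaction energies are ranked with their signs, the more negative being the lower, and not ranked at 1.0 kcal/mol or less apart; the structures of reactants and products were optimised once, in the gas phase, and both media use them. The chloro member's reaction energy in the gas phase amounts to -26.1 kcal/mol, the fluoro member's to -23.9 kcal/mol, so that the chloro member lies 2.2 kcal/mol lower. In a conductor-like polarizable continuum model of acetonitrile the chloro member shows a reaction energy of -26.7 kcal/mol, the fluoro member one of -25.0 kcal/mol: a difference of 1.7 kcal/mol, and the chloro member lies lower. The fluoro member's reaction energy less the chloro member's equals the energy of an exchange on paper, in which the fluoro member's reaction runs forwards and the chloro member's backwards. Putting the conductor-like model of acetonitrile in place of the gas phase shifts the chloro member's reaction energy by -0.6 kcal/mol and the fluoro member's by -1.1 kcal/mol; the difference was +2.2 kcal/mol and becomes +1.7 kcal/mol: a change of 0.5 kcal/mol. For this class the count runs over 368 pairs, which draw on 264 reactions: this change of medium shifts a reaction energy by 1.0 kcal/mol and the difference within a pair by 0.6 kcal/mol, median sizes; in eight pairs out of ten the difference changes by at most 1.1 kcal/mol; a lower member can be named in the gas phase in 303 pairs: in the conductor-like model of acetonitrile the same member is lower in 289, the other in none, and the call is too close in 14; this pair was itself counted. In the case of one more pair from this class, take the difference as it stands in the gas phase and use that value in the conductor-like model of acetonitrile: eight pairs out of ten stay within 1.1 kcal/mol; the lower member stays the lower in 289 of 303 pairs that can be ranked; the 0.6 kcal/mol of a difference compares with 1.0 kcal/mol for a reaction energy on its own: larger, though not double; the accuracy of the continuum model is not what these counts test. Carried over unchanged, this pair's difference would be off by 0.5 kcal/mol, within the 1.1 kcal/mol allowed; in the gas phase as in the conductor-like model of acetonitrile, the lower reaction energy belongs to the chloro member.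

How often such an estimate holds was counted on some computed cases of the class; for further cases it may hold less often.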